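Student: When somebody quotes "the barrier" for `CO[C@:6]1(c2ccncc2)[CH:4]=[CH:8][C:1]1=O>>CO/[C:6](c1ccncc1)=[CH:4]\[CH:8]=[C:1]=O`, which number do they mean?

Tutor: Begin with the bonds. C1-C6 breaks, and the ring goes with it. C1-C8 rises to a double bond. C4-C6 rises to a double bond. C8-C4 drops to a single bond. Now read the left-hand structure: a four-membered ring of carbons, holding a ketone carbon, a ring double bond and a carbon that carries a methoxy group and a pyridine ring. On the right the ring is gone. The oxygen stays on C1, which now has double bonds on both sides, and the methoxy group and the pyridine ring stay on C6. The step drawn here, read from left to right, is an electrocyclic ring opening of a cyclobutenone to a vinylketene.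

One saddle point joins these two structures, and it can still carry several numbers, all of them correct. Your question therefore splits into smaller ones. How high is the saddle point? Does that height change when the same geometries are recomputed with another functional? Does a surrounding continuum move it? And where does the step end?

For the whole answer, the level is ωB97M-V/def2-TZVP//B3LYP-D3(BJ)/def2-SVP in the gas phase and the energies are given in electronic energy, unless something else is named; a barrier is counted from the minimum at the reactant end of the path. For the ring opening, the calculation gives a barrier in electronic energy above the minimum at the reactant end of the path at ωB97M-V/def2-TZVP//B3LYP-D3(BJ)/def2-SVP in the gas phase that comes to 32.4 kcal/mol.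

Now hold all three structures in place and change only the functional and the basis set. With the saddle point and the minima on both sides kept as optimised at B3LYP-D3(BJ)/def2-SVP, the barrier in electronic energy above the minimum at the reactant end of the path in the gas phase comes to 26.0 kcal/mol at B3LYP-D3(BJ)/def2-SVP, 26.5 kcal/mol at B3LYP/6-31G(d), 30.7 kcal/mol at M06-2X/def2-TZVP, 28.3 kcal/mol at PBE0-D3(BJ)/def2-TZVP and 32.4 kcal/mol at ωB97M-V/def2-TZVP.

Each of these values can also be read as a shift from the level on which the geometries were optimised. In electronic energy in the gas phase, the change from B3LYP-D3(BJ)/def2-SVP to B3LYP/6-31G(d)//B3LYP-D3(BJ)/def2-SVP moves the barrier, counted from the minimum at the reactant end of the path, by 0.5 kcal/mol, which counts as about the same. Next, in electronic energy in the gas phase, the change from B3LYP-D3(BJ)/def2-SVP to PBE0-D3(BJ)/def2-TZVP//B3LYP-D3(BJ)/def2-SVP raises the barrier, counted from the minimum at the reactant end of the path, by 2.3 kcal/mol. And in electronic energy in the gas phase, the change from B3LYP-D3(BJ)/def2-SVP to M06-2X/def2-TZVP//B3LYP-D3(BJ)/def2-SVP raises the barrier, counted from the minimum at the reactant end of the path, by 4.6 kcal/mol.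

A continuum around the molecule is the last thing to vary, with two solvents and two models for each. Going from the gas phase to a conductor-like polarizable continuum model of toluene at B3LYP-D3(BJ)/def2-SVP, in electronic energy, moves the barrier, counted from the minimum at the reactant end of the path, by 0.4 kcal/mol, which counts as about the same. With the other model for that solvent, going from the gas phase to the SMD (solvation model based on density) continuum model of toluene at B3LYP-D3(BJ)/def2-SVP, in electronic energy, moves the barrier, counted from the minimum at the reactant end of the path, by 0.6 kcal/mol, which counts as about the same. Turning to the second solvent, going from the gas phase to a conductor-like polarizable continuum model of acetonitrile at B3LYP-D3(BJ)/def2-SVP, in electronic energy, moves the barrier, counted from the minimum at the reactant end of the path, by 0.7 kcal/mol, which counts as about the same. Its other model completes the set: going from the gas phase to the SMD (solvation model based on density) continuum model of acetonitrile at B3LYP-D3(BJ)/def2-SVP, in electronic energy, moves the barrier, counted from the minimum at the reactant end of the path, by 0.8 kcal/mol, which counts as about the same.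

Where does the step lead? It leads to `CO/C(=C\C=C=O)c1ccncc1`. The opening shows a -14.7 kcal/mol reaction energy in electronic energy between the minima at the two ends of the path at B3LYP-D3(BJ)/def2-SVP in the gas phase. The step has a -9.1 kcal/mol reaction energy in electronic energy between the minima at the two ends of the path at ωB97M-V/def2-TZVP//B3LYP-D3(BJ)/def2-SVP in the gas phase.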